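`COC(=O)C[N+:2](=[CH2:7])[O-:4].c1cncc([C:8]#[CH:1])c1`

Look at what hangs on the reacting atoms. One molecule has a bare methylene end at C7, N2 carries the formal positive charge, O4 carries the formal negative charge, and the ester group sits one carbon away from N2. The other molecule is a terminal alkyne: C1 is the open end with its hydrogen, and C8 bears the pyridine ring. The step as drawn is `COC(=O)C[N+:2](=[CH2:7])[O-:4].c1cncc([C:8]#[CH:1])c1>>COC(=O)C[N:2]1[CH2:7][CH:1]=[C:8](c2cccnc2)[O:4]1`. As drawn, from left to right, this step is a 1,3-dipolar cycloaddition of a nitrone to an alkyne. C7-C1 and O4-C8 form, and C7-N2 drops to a single bond. The product is a five-membered ring of N2, C7, C1, C8 and O4 that keeps a carbon-carbon double bond.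

From these structures the forecaster expected a small dipole with a bare methylene end to react fairly fast. The forecaster reasoned that the pyridine ring would make the alkyne a decent electrophile. It reasoned that bending the straight alkyne carbons would cost energy on the way up. The forecaster argued that turning two pi bonds into two new sigma bonds should make the step strongly exothermic.

Now the height of the saddle point. The setting, unless another is named: electronic energy, ωB97M-V/def2-TZVP//B3LYP-D3(BJ)/def2-SVP, the gas phase, with a barrier measured from the separated molecules. The calculation gives a barrier of 9.5 kcal/mol above the separated molecules, in electronic energy at ωB97M-V/def2-TZVP//B3LYP-D3(BJ)/def2-SVP in the gas phase. The blind forecast of 15.0 kcal/mol for the barrier in electronic energy above the separated molecules at ωB97M-V/def2-TZVP//B3LYP-D3(BJ)/def2-SVP in the gas phase was 5.5 kcal/mol too high.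

That is the bare electronic figure. With zero-point energy added, next comes a barrier of 10.6 kcal/mol above the separated molecules, in electronic energy with zero-point energy at ωB97M-V/def2-TZVP//B3LYP-D3(BJ)/def2-SVP in the gas phase. Enthalpy gives a barrier of 10.2 kcal/mol above the separated molecules, in enthalpy at ωB97M-V/def2-TZVP//B3LYP-D3(BJ)/def2-SVP in the gas phase. Harmonic free energy comes out as a barrier of 23.8 kcal/mol above the separated molecules, in free energy (harmonic, 1 atm) at ωB97M-V/def2-TZVP//B3LYP-D3(BJ)/def2-SVP in the gas phase.

The treatment of low modes after Grimme gives each vibration an entropy between that of a harmonic oscillator and that of a free rotor, nearer the rotor the softer the vibration, while zero-point energy and enthalpy stay harmonic. Treated that way, the free energy gives a barrier of 24.7 kcal/mol above the separated molecules, in free energy (low modes after Grimme, 1 atm) at ωB97M-V/def2-TZVP//B3LYP-D3(BJ)/def2-SVP in the gas phase. With the standard state changed, the same treatment gives a barrier of 22.8 kcal/mol above the separated molecules, in free energy (low modes after Grimme, 1 M) at ωB97M-V/def2-TZVP//B3LYP-D3(BJ)/def2-SVP in the gas phase. The harmonic counterpart at that standard state is a barrier of 21.9 kcal/mol above the separated molecules, in free energy (harmonic, 1 M) at ωB97M-V/def2-TZVP//B3LYP-D3(BJ)/def2-SVP in the gas phase.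

All of these barriers count from the separated molecules. The two partners also meet in a complex at the reactant end of the path. Counted from that complex, the calculation has a barrier of 14.8 kcal/mol above the complex of the two partners, in electronic energy at ωB97M-V/def2-TZVP//B3LYP-D3(BJ)/def2-SVP in the gas phase. Free energy with the low-mode treatment, from the same complex, comes to a barrier of 16.4 kcal/mol above the complex of the two partners, in free energy (low modes after Grimme, 1 M) at ωB97M-V/def2-TZVP//B3LYP-D3(BJ)/def2-SVP in the gas phase.

Last comes where the step leads. The path ends with a reaction energy of -50.1 kcal/mol between the minima at the two ends of the path, in electronic energy at ωB97M-V/def2-TZVP//B3LYP-D3(BJ)/def2-SVP in the gas phase. Its ends also carry a reaction energy of -47.0 kcal/mol between the minima at the two ends of the path, in electronic energy at B3LYP-D3(BJ)/def2-SVP in the gas phase. The separate molecules give a reaction energy of -55.8 kcal/mol between the separate, relaxed molecules of the two sides, in electronic energy at ωB97M-V/def2-TZVP//B3LYP-D3(BJ)/def2-SVP in the gas phase. The blind forecast of -42.0 kcal/mol for the reaction energy in electronic energy between the separate, relaxed molecules of the two sides at ωB97M-V/def2-TZVP//B3LYP-D3(BJ)/def2-SVP in the gas phase was 13.8 kcal/mol too high.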